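In `CC(=O)N(C)[C:6]1=[CH:5][C@@H:7]2CC[C@H:9]1[C:1]2=[O:2]` the carbonyl carbon C1 forms a one-carbon bridge between C7 and C9. A two-carbon bridge links the same two atoms. C9 is bonded to C6, and C6 carries an amide nitrogen that bears a methyl group and an acetyl group. C6 is double-bonded to C5, and C5 is bonded to C7. What must happen can also be read off the drawing. C7-C1 breaks and C9-C1 breaks, so C1 leaves with O2 as `[C-]#[O+]`. C1-O2 rises to a triple bond, C7-C5 rises to a double bond, C6-C9 rises to a double bond, and C5-C6 drops to a single bond, which leaves the diene `CC(=O)N(C)C1=CCCC=C1`.

What should one look for before any number is on the table? From these structures one would expect an easy step. The forecaster reasoned that a very stable diatomic would leave and a conjugated diene would remain, so it expected a low barrier. It also expected one concerted event, with a single transition state and no intermediate. Would the two bridge bonds keep the same pace? The forecaster argued that the substituent should spoil the symmetry. The nitrogen on C6 would push electron density through C6 and C5 toward C7, and that push should help any electron deficiency developing at C7 as C7-C1 stretched. C9 was thought to get less of that help, so C7-C1 should lengthen ahead of C9-C1. The forecaster judged the step strongly downhill, so its transition state should resemble the reactant and come early.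

Each of these claims needs testing, and a figure means nothing until its terms are fixed. What is an energy counted against here? Unless something else is named, an energy here is an electronic energy at B3LYP-D3(BJ)/def2-SVP in the gas phase, and a barrier is counted from the minimum at the reactant end of the path. And what does a bond order mean in this account? The bond orders are of Wiberg's kind, in the IAO basis.

The plainest question comes next: how many stages does the path have? The blind forecast that the path would run in one stage holds: the path has a single stage.

What do the two bonds to C1 look like on the climb? The molecule can be inspected at a point partway up, and there at 23% of the stretch of the path in which the bonds change the electronic energy at B3LYP-D3(BJ)/def2-SVP in the gas phase is 22.5 kcal/mol above the minimum at the reactant end of the path, with C7-C1 at 1.86 Å (bond order 0.69), C9-C1 at 1.82 Å (0.71).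

How high is the top of the climb? The calculation finds a barrier in electronic energy above the minimum at the reactant end of the path at B3LYP-D3(BJ)/def2-SVP in the gas phase that comes to 32.7 kcal/mol. Beside it stands a barrier in electronic energy above the minimum at the reactant end of the path at ωB97M-V/def2-TZVP//B3LYP-D3(BJ)/def2-SVP in the gas phase that comes to 35.8 kcal/mol. On the height itself, the blind forecast of 17.0 kcal/mol for the barrier in electronic energy above the minimum at the reactant end of the path at B3LYP-D3(BJ)/def2-SVP in the gas phase was 15.7 kcal/mol too low.

A height alone leaves open where the top lies, so that must be asked separately. The transition state comes at 48% of the stretch of the path in which the bonds change. The blind forecast that the transition state would be early does not hold: judged by how far the bond changes have come, the transition state is central.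

Do the two bridge bonds go one after the other, or at one pace? To judge that, each bond needs its own marker along the path. C7-C1 is half changed at 42% of the stretch of the path in which the bonds change, and C9-C1 is half changed at 44% of that stretch. A second check comes from the saddle point itself: at the transition state, C7-C1 and C9-C1 are about equally far along. For the sequence of the two bridge bonds, the blind forecast that C7-C1 would change before C9-C1 along the path does not hold: along the path C7-C1 and C9-C1 change together.

One place still deserves a look, the far end of the stretch, with the same two bonds to C1 under inspection. At 97% of the stretch of the path in which the bonds change the electronic energy at B3LYP-D3(BJ)/def2-SVP in the gas phase is 18.5 kcal/mol above the minimum at the reactant end of the path, with C7-C1 at 2.67 Å (bond order 0.05), C9-C1 at 2.60 Å (0.07).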